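The reactant `[H]/[N:5]=[N:7]/[NH:8][C:6](=C)C` is a triazene: a chain of three nitrogen atoms, N5, N7 and N8, in which N5 carries a hydrogen and a double bond to N7, N7 has only its two nitrogen neighbours, and N8 carries a hydrogen and an isopropenyl group. That group is attached through C6, an alkene carbon that bears a methyl group and is double-bonded to a methylene end. The step leads to `[H]/[N:5]=[N+:7](\[C:6](=C)C)[NH-:8]`. A class means here the same pattern of bonds that form, break or change their order, between the same elements; its members are steps of two public data sets, computed anew. Both structures hold the same atoms, so this is an isomerisation within one molecule, with no partner and nothing lost. Two bonds change as drawn: C6-N7 forms and N8-C6 breaks. C6 is the reacting carbon, and it keeps its methyl group and its methylene end; the carbon-carbon double bond at C6 stands in both structures. The isopropenyl group thus passes from N8, at the end of the chain, to N7, at its centre. The three nitrogen atoms stay linked in the same sequence, N5 to N7 to N8, and no hydrogen changes place: N5 and N8 each keep the hydrogen they carry in the reactant. N5 is drawn doubly bonded to N7 in both structures. The reactant carries no formal charges. New in the product are the C6-N7 bond and a pair of formal charges: N7 now bears three neighbours and a positive charge, and N8 bears a hydrogen, a single nitrogen neighbour and a negative charge. Electronic energies in the gas phase, barriers from the minimum at the reactant end of the path; both levels on geometries from B3LYP-D3(BJ)/def2-SVP. This step's barrier is 72.6 kcal/mol at B3LYP/def2-SVP and 72.5 kcal/mol at B3LYP-D3(BJ)/def2-SVP: it moves by -0.1 kcal/mol. That move has a median of +0.3 kcal/mol in its class (59 steps computed alike) and runs from -0.6 kcal/mol to +0.7 kcal/mol in eight of ten: this step lies inside that span. The class's median move, +0.3 kcal/mol, is small: what counts on a next step of this class computed alike is the allowance: the barrier at B3LYP/def2-SVP with the median added came within 0.9 kcal/mol of the barrier at B3LYP-D3(BJ)/def2-SVP in eight of ten or more of these steps. This step's own sum, 72.9 kcal/mol, misses its barrier at B3LYP-D3(BJ)/def2-SVP by 0.4 kcal/mol: within the allowance; taken as it is, the barrier at B3LYP/def2-SVP misses that at B3LYP-D3(BJ)/def2-SVP by 0.1 kcal/mol; this step is one of the 59 steps counted.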